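Student: What has to happen for `[O:1]=[CH:7]O` and `C=[C:5]=[CH2:6]` to give the four-membered ring in `C=C1COC1O`, and what does that cost?

Tutor: Two new bonds are needed, C7-C5 forms and O1-C6 forms. Between the same four atoms, C6-C5 drops to a single bond and C7-O1 drops to a single bond. With the labels in place the step is `O[CH:7]=[O:1].C=[C:5]=[CH2:6]>>C=[C:5]1[CH:7](O)[O:1][CH2:6]1`.

Look at what sits on these atoms. C7 is the carbonyl carbon of the acid; it carries a hydrogen and the hydroxyl group, and it is double-bonded to O1. C5 is the middle carbon of the allene, double-bonded on one side to the methylene carbon C6 and on the other side to a second methylene carbon. That second double bond is drawn the same on both sides of the arrow and ends up outside the ring. The reacting atoms C7, O1, C6 and C5 form a ring of four atoms at the saddle point.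

Three questions are open. How close have the partners come at the saddle point? How much of each new bond is there? Is charge spread unevenly over the ring?

On distance, the calculation gives lengths of 1.86 Å for C7-C5 and 2.12 Å for O1-C6 at the transition state. For the rest we need a convention: bond orders are Wiberg bond orders in the IAO basis and charges are IAO charges, at B3LYP-D3(BJ)/def2-SVP on the data set's geometries. On how much each new bond has changed: C7-C5 has made 50% of its change in bond order at the transition state, and O1-C6 has made 38% of its change in bond order. The two bonds that were drawn double appear as C6-C5 with a bond order of 1.31 and C7-O1 with a bond order of 1.29. Across the whole set of changing bonds the calculation gives a synchronicity of 0.86 at the transition state. On the carbonyl side the calculation finds C7 with a charge of 0.39 e at the transition state and O1 with a charge of -0.55 e; on the allene side it finds C5 with a charge of -0.10 e and C6 with a charge of -0.07 e.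

Which side does the saddle point look like? On that, the transition state is central.

Now the cost. In what follows, energies are given in electronic energy at B3LYP-D3/TZVP in the gas phase, unless something else is named, and a barrier is counted from the separate reactants, each as the data set optimised it on its own. The energies are the RGD1 data set's own, at B3LYP-D3/TZVP; the set assigned the saddle point to this reaction with a trained classifier and reports no path followed from it at a DFT level; bond orders and charges are ours, at B3LYP-D3(BJ)/def2-SVP on the data set's geometries. For the forward direction the calculation gives a 63.1 kcal/mol barrier in electronic energy at B3LYP-D3/TZVP in the gas phase (above the separate reactants, each as the data set optimised it on its own). How do the two sides compare? The calculation gives a reaction energy in electronic energy at B3LYP-D3/TZVP in the gas phase (between the molecules of the two sides, each as the data set optimised it on its own) that comes to 2.6 kcal/mol. For opening the ring again, the calculation gives a 60.4 kcal/mol reverse barrier in electronic energy at B3LYP-D3/TZVP in the gas phase (above the product as the data set optimised it on its own).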